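How high is the barrier of this step, and how can one saddle point carry several different numbers?

Let us begin with the drawing: `N#Cc1cccc([C:2]#[N+:6][O-:5])c1.C[C:3]#[C:1]C=O>>C[c:3]1[o:5][n:6][c:2](-c2cccc(C#N)c2)[c:1]1C=O`. On the left, C2 carries the aryl ring with its cyano group and is bonded to N6, which is bonded to O5. On the other partner, C1 carries the aldehyde group, C3 carries the methyl group, and a triple bond joins the two. Across the partners, C2-C1 forms and O5-C3 forms, and the five atoms C1, C2, N6, O5 and C3 end up in one ring.

The step drawn here, read from left to right, is a 1,3-dipolar cycloaddition of a nitrile oxide to an alkyne.

What would one expect before any calculation? From the structures alone, the aldehyde group should pull electron density from the alkyne. The cyano group should leave the nitrile oxide somewhat poorer in electrons. The forecaster reasoned that this would slightly weaken the dipole's donor role toward that alkyne, so the barrier should sit a little above that of plainer partners. The forecaster also assumed that nitrile oxides were reactive dipoles and pictured an early transition state. For the whole step, the forecaster expected a strong release of energy. It reasoned that two pi bonds would become two sigma bonds and that an aromatic ring would replace an alkyne. The forecaster thought that the aldehyde group and the aryl ring would add a little further stabilization through conjugation with the new ring.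

Now to the number itself. The level is ωB97M-V/def2-TZVP//B3LYP-D3(BJ)/def2-SVP in the gas phase, the energies are given in electronic energy and a barrier is counted from the separated molecules, unless something else is named. The calculation arrives at a barrier that comes to 10.9 kcal/mol above the separated molecules, in electronic energy at ωB97M-V/def2-TZVP//B3LYP-D3(BJ)/def2-SVP in the gas phase. The blind forecast of 13.0 kcal/mol for the barrier in electronic energy above the separated molecules at ωB97M-V/def2-TZVP//B3LYP-D3(BJ)/def2-SVP in the gas phase came out 2.1 kcal/mol too high.

Now the other part of your question: what do other methods give on the same structures? One set of structures, the saddle point and the minima on both sides as optimised at B3LYP-D3(BJ)/def2-SVP, gives a barrier in electronic energy above the separated molecules in the gas phase of 7.3 kcal/mol at B3LYP-D3(BJ)/def2-SVP, 14.4 kcal/mol at M06-2X/def2-TZVP, 11.1 kcal/mol at ωB97X-D/def2-SVP and 10.9 kcal/mol at ωB97M-V/def2-TZVP. Next, set two of them against the level that made the structures. From B3LYP-D3(BJ)/def2-SVP to M06-2X/def2-TZVP//B3LYP-D3(BJ)/def2-SVP the barrier, counted from the separated molecules, rises by 7.1 kcal/mol; both barriers are in electronic energy in the gas phase. From B3LYP-D3(BJ)/def2-SVP to ωB97X-D/def2-SVP//B3LYP-D3(BJ)/def2-SVP the barrier, counted from the separated molecules, rises by 3.8 kcal/mol; both barriers are in electronic energy in the gas phase.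

Last come the solvent models, four of them. Going from the gas phase to a conductor-like polarizable continuum model of toluene at B3LYP-D3(BJ)/def2-SVP, in electronic energy, raises the barrier, counted from the separated molecules, by 2.1 kcal/mol, and going from the gas phase to the SMD (solvation model based on density) continuum model of toluene at B3LYP-D3(BJ)/def2-SVP, in electronic energy, raises the barrier, counted from the separated molecules, by 3.2 kcal/mol. In the same way, going from the gas phase to a conductor-like polarizable continuum model of acetonitrile at B3LYP-D3(BJ)/def2-SVP, in electronic energy, raises the barrier, counted from the separated molecules, by 4.0 kcal/mol, and going from the gas phase to the SMD (solvation model based on density) continuum model of acetonitrile at B3LYP-D3(BJ)/def2-SVP, in electronic energy, raises the barrier, counted from the separated molecules, by 4.3 kcal/mol.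

Finally, where does the step lead? It ends at `Cc1onc(-c2cccc(C#N)c2)c1C=O`. The path shows a -80.2 kcal/mol reaction energy between the minima at the two ends of the path, in electronic energy at ωB97M-V/def2-TZVP//B3LYP-D3(BJ)/def2-SVP in the gas phase. The structures' own level gives a -74.6 kcal/mol reaction energy between the minima at the two ends of the path, in electronic energy at B3LYP-D3(BJ)/def2-SVP in the gas phase. The separated molecules give a -87.7 kcal/mol reaction energy between the separate, relaxed molecules of the two sides, in electronic energy at ωB97M-V/def2-TZVP//B3LYP-D3(BJ)/def2-SVP in the gas phase. On the energy of the whole step, the blind forecast of -66.0 kcal/mol for the reaction energy in electronic energy between the separate, relaxed molecules of the two sides at ωB97M-V/def2-TZVP//B3LYP-D3(BJ)/def2-SVP in the gas phase came out 21.7 kcal/mol too high.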